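Given the reaction `[CH3:5][OH:6].c1ccc(/[N:9]=[CH:3]/c2ccco2)cc1>>[CH2:5]=[O:6].c1ccc([NH:9][CH2:3]c2ccco2)cc1`, which bonds have to be made and broken, and what barrier does the step have? As drawn, from left to right, this step is an uncatalysed transfer of two hydrogens from an alcohol to an imine.

Two bonds have to be made, H5-C3 and H6-N9, and two have to be broken, H5-C5 and O6-H6. H5 is one of the three hydrogens on C5, and H6 is the hydroxyl hydrogen on O6. So both hydrogens come from the alcohol, one from its carbon and one from its oxygen, and both end on the imine, one on its carbon and one on its nitrogen.

The alcohol is methanol, `[CH3:5][OH:6]`: C5 carries three hydrogens and O6, and O6 carries H6 and C5. The imine, `[CH:3](=[N:9]\c1ccccc1)/c1ccco1`, has its double bond between C3 and N9. C3 carries one hydrogen and a furan ring, a five-membered ring of four carbons and one oxygen, attached through the ring carbon next to that oxygen. N9 carries a phenyl ring, a six-membered ring of carbons, and no hydrogen. All the molecules are neutral as drawn, with no formal charge on any atom, and no bond of either ring changes.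

C5-O6 rises to a double bond, and C3-N9 drops to a single bond. The products are formaldehyde, `[CH2:5]=[O:6]`, and the secondary amine `c1ccc([NH:9][CH2:3]c2ccco2)cc1`. In formaldehyde, C5 now bears two hydrogens and O6 bears none. In the amine, C3 is a methylene carbon between the furan ring and N9, and N9 bears the former H6, C3 and the phenyl ring.

Counted from the separated molecules; in this class two molecules meet at the saddle point; all at B3LYP-D3(BJ)/def2-SVP, geometries and harmonic frequencies too, as ideal gases at 298.15 K and 1 atm each. The Gibbs free energy of activation is the electronic barrier plus the changes in zero-point energy and thermal enthalpy, plus the entropy term, which is minus the temperature times the change in entropy. In electronic energy 20.1 kcal/mol, in free energy 30.5 kcal/mol: this reaction's correction comes to +10.4 kcal/mol. The entropy term alone comes to +12.9 kcal/mol: at the saddle point two molecules move as one unit, and free motion has turned into vibration. 76 reactions counted for the class: a median correction of +10.6 kcal/mol, four in five between +10.0 kcal/mol and +12.3 kcal/mol; here it lies inside that range. What to try on a further reaction of the class: add 10.6 kcal/mol, allow a margin of 1.7 kcal/mol; at least four cases in five stayed inside that. This reaction's own sum, 30.7 kcal/mol, misses the computed 30.5 kcal/mol by 0.2 kcal/mol: inside the margin.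

How often such an estimate holds was counted on some computed cases of the class; for further cases it may hold less often.

This step's electronic barrier is better taken from ωB97M-V/def2-TZVP, which on the same geometries gives 30.4 kcal/mol.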